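`CC(C)Oc1cccc(-[c:3]2[n:8][s:9][c:1](=O)[o:7]2)c1`

A: Begin with what sits on the reacting atoms. C3 carries an aryl ring, and that ring has an isopropoxy group in the meta position. C3 is bonded to N8 and O7 in the five-membered ring. C1 carries the carbonyl oxygen and is bonded to O7 and S9. N8 and S9 are bonded to each other.

B: Now draw the reaction.

A: Here it is: `CC(C)Oc1cccc(-[c:3]2[n:8][s:9][c:1](=O)[o:7]2)c1>>CC(C)Oc1cccc([C:3]#[N+:8][S-:9])c1.O=[C:1]=[O:7]`

As drawn, from left to right, this step is a loss of carbon dioxide from a 1,3,4-oxathiazol-2-one to a nitrile sulfide.

B: Which bonds break?

A: Two of them: C3-O7 and S9-C1. The atoms C1 and O7 leave with the carbonyl oxygen as carbon dioxide, and C1-O7 rises to a double bond. The aryl group stays on C3. The remaining chain runs from C3 through N8 to S9, with C3-N8 drawn as a triple bond, a positive charge drawn on N8 and a negative charge on S9.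

B: Where does the geometry of the saddle point come from?

A: The saddle point and the minima on both sides were optimised at B3LYP-D3(BJ)/def2-SVP. Every other level is a single point on those geometries.

B: That leaves three open questions. How far does each other level shift the barrier from its value at the geometry's own level? What are the barriers themselves? And what reaction energy belongs to each level?

A: Unless something else is named, an energy here is an electronic energy at B3LYP-D3(BJ)/def2-SVP in the gas phase, and a barrier is counted from the reactant at its lowest located minimum. Take the shifts in turn. Set against B3LYP-D3(BJ)/def2-SVP, B3LYP-D3(BJ)/6-31G(d)//B3LYP-D3(BJ)/def2-SVP moves the barrier, counted from the reactant at its lowest located minimum, by 0.4 kcal/mol, which counts as about the same, both in electronic energy in the gas phase. Next in line, set against B3LYP-D3(BJ)/def2-SVP, M06-2X/6-31G(d)//B3LYP-D3(BJ)/def2-SVP raises the barrier, counted from the reactant at its lowest located minimum, by 7.4 kcal/mol, both in electronic energy in the gas phase.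

B: And the remaining two levels?

A: Set against B3LYP-D3(BJ)/def2-SVP, ωB97X-D/def2-SVP//B3LYP-D3(BJ)/def2-SVP raises the barrier, counted from the reactant at its lowest located minimum, by 6.5 kcal/mol, both in electronic energy in the gas phase. For the last level, set against B3LYP-D3(BJ)/def2-SVP, ωB97X-D/def2-TZVP//B3LYP-D3(BJ)/def2-SVP raises the barrier, counted from the reactant at its lowest located minimum, by 6.7 kcal/mol, both in electronic energy in the gas phase.

B: What are the barriers themselves, in that same order?

A: With the saddle point and the minima on both sides kept as optimised at B3LYP-D3(BJ)/def2-SVP, the barrier in electronic energy above the reactant at its lowest located minimum in the gas phase comes to 33.1 kcal/mol at B3LYP-D3(BJ)/def2-SVP, 33.5 kcal/mol at B3LYP-D3(BJ)/6-31G(d), 40.5 kcal/mol at M06-2X/6-31G(d), 39.6 kcal/mol at ωB97X-D/def2-SVP and 39.8 kcal/mol at ωB97X-D/def2-TZVP.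

B: Now the two sides of the step, with carbon dioxide and the nitrile sulfide as separate molecules. What reaction energy does the calculation assign to them?

A: The step has a reaction energy in electronic energy between the separate, relaxed molecules of the two sides at B3LYP-D3(BJ)/def2-SVP in the gas phase that comes to 14.9 kcal/mol. Beside it stands a reaction energy in electronic energy between the separate, relaxed molecules of the two sides at B3LYP-D3(BJ)/6-31G(d)//B3LYP-D3(BJ)/def2-SVP in the gas phase that comes to 15.3 kcal/mol.

B: And the other three levels?

A: Next comes a reaction energy in electronic energy between the separate, relaxed molecules of the two sides at M06-2X/6-31G(d)//B3LYP-D3(BJ)/def2-SVP in the gas phase that comes to 20.0 kcal/mol. Then comes a reaction energy in electronic energy between the separate, relaxed molecules of the two sides at ωB97X-D/def2-SVP//B3LYP-D3(BJ)/def2-SVP in the gas phase that comes to 18.9 kcal/mol. Last stands a reaction energy in electronic energy between the separate, relaxed molecules of the two sides at ωB97X-D/def2-TZVP//B3LYP-D3(BJ)/def2-SVP in the gas phase that comes to 17.0 kcal/mol.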